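`CC(C)(C)[C:4]([SiH:1](C)C)=[O:3]`

Look at C4 with me. It carries a tert-butyl group, a double bond to O3, and Si1, and Si1 in turn carries two methyl groups and one hydrogen. Now write the step down: `CC(C)(C)[C:4]([SiH:1](C)C)=[O:3]>>CC(C)(C)[C:4][O:3][SiH:1](C)C`. What has to change? Si1-O3 forms, Si1-C4 breaks, and C4-O3 drops to a single bond. On the right, C4 keeps two neighbours: O3 and the tert-butyl carbon.

As drawn, from left to right, this step is a 1,2-shift of silicon from carbon to oxygen in an acylsilane.

The saddle point and the minima on both sides were optimised at B3LYP-D3(BJ)/def2-SVP in the gas phase, and every other level you meet here is a single point on those geometries. So what is open? How high is the barrier at each level, and how far does each value stand from that of the geometry's own level? One convention comes in now: unless the sentence names something else, read every energy as electronic energy at B3LYP-D3(BJ)/def2-SVP in the gas phase and every barrier as measured from the reactant at its lowest located minimum.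

Begin with the geometry's own level, which gives a 36.9 kcal/mol barrier at B3LYP-D3(BJ)/def2-SVP in the gas phase, in electronic energy, above the reactant at its lowest located minimum. Take a second functional, and you read a 32.6 kcal/mol barrier at M06-2X/6-31G(d)//B3LYP-D3(BJ)/def2-SVP in the gas phase, in electronic energy, above the reactant at its lowest located minimum. Three levels then share one functional name across three basis sets. The first of them yields a 36.8 kcal/mol barrier at ωB97X-D/def2-SVP//B3LYP-D3(BJ)/def2-SVP in the gas phase, in electronic energy, above the reactant at its lowest located minimum. Next comes a 36.6 kcal/mol barrier at ωB97X-D/6-311+G(d,p)//B3LYP-D3(BJ)/def2-SVP in the gas phase, in electronic energy, above the reactant at its lowest located minimum, and then a 32.8 kcal/mol barrier at ωB97X-D/def2-TZVP//B3LYP-D3(BJ)/def2-SVP in the gas phase, in electronic energy, above the reactant at its lowest located minimum. One further functional closes the series with a 29.6 kcal/mol barrier at ωB97M-V/def2-TZVP//B3LYP-D3(BJ)/def2-SVP in the gas phase, in electronic energy, above the reactant at its lowest located minimum.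

Now the reaction energies, in the same order. You start from a 32.6 kcal/mol reaction energy at B3LYP-D3(BJ)/def2-SVP in the gas phase, in electronic energy, between the reactant and the product, each at its lowest located minimum. The second functional yields a 29.3 kcal/mol reaction energy at M06-2X/6-31G(d)//B3LYP-D3(BJ)/def2-SVP in the gas phase, in electronic energy, between the reactant and the product, each at its lowest located minimum. The three levels with the shared name give a 33.4 kcal/mol reaction energy at ωB97X-D/def2-SVP//B3LYP-D3(BJ)/def2-SVP in the gas phase, in electronic energy, between the reactant and the product, each at its lowest located minimum, a 32.4 kcal/mol reaction energy at ωB97X-D/6-311+G(d,p)//B3LYP-D3(BJ)/def2-SVP in the gas phase, in electronic energy, between the reactant and the product, each at its lowest located minimum and a 29.7 kcal/mol reaction energy at ωB97X-D/def2-TZVP//B3LYP-D3(BJ)/def2-SVP in the gas phase, in electronic energy, between the reactant and the product, each at its lowest located minimum. The series ends with a 26.1 kcal/mol reaction energy at ωB97M-V/def2-TZVP//B3LYP-D3(BJ)/def2-SVP in the gas phase, in electronic energy, between the reactant and the product, each at its lowest located minimum.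

Back to the barriers, then. How far does each level stand from the geometry's own? With B3LYP-D3(BJ)/def2-SVP as the reference, M06-2X/6-31G(d)//B3LYP-D3(BJ)/def2-SVP gives a barrier, counted from the reactant at its lowest located minimum, that is 4.3 kcal/mol lower, in electronic energy in the gas phase. Take the three levels with the shared name next. With B3LYP-D3(BJ)/def2-SVP as the reference, ωB97X-D/def2-SVP//B3LYP-D3(BJ)/def2-SVP moves the barrier, counted from the reactant at its lowest located minimum, by no more than 0.1 kcal/mol, in electronic energy in the gas phase: the two values count as about the same. With B3LYP-D3(BJ)/def2-SVP as the reference, ωB97X-D/6-311+G(d,p)//B3LYP-D3(BJ)/def2-SVP moves the barrier, counted from the reactant at its lowest located minimum, by no more than 0.3 kcal/mol, in electronic energy in the gas phase: the two values count as about the same. With B3LYP-D3(BJ)/def2-SVP as the reference, ωB97X-D/def2-TZVP//B3LYP-D3(BJ)/def2-SVP gives a barrier, counted from the reactant at its lowest located minimum, that is 4.1 kcal/mol lower, in electronic energy in the gas phase. And the remaining level? With B3LYP-D3(BJ)/def2-SVP as the reference, ωB97M-V/def2-TZVP//B3LYP-D3(BJ)/def2-SVP gives a barrier, counted from the reactant at its lowest located minimum, that is 7.3 kcal/mol lower, in electronic energy in the gas phase.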